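Let us start with what the drawing shows. In `[H]/[N:4]=[C:8]1/CO1` the carbon C8 belongs to a three-membered ring with an oxygen and a methylene group, and it carries an exocyclic double bond to N4, which bears one hydrogen. The other molecule, `N[NH:5][CH2:7][CH3:1]`, is an ethyl group on a hydrazine: N5 holds an amino group, one hydrogen and the methylene C7, and C7 is joined to the terminal carbon C1, from which H1 is taken.

On the product side we find `N[NH:5][C:8]1([NH2:4])CO1` and `[CH2:1]=[CH2:7]`. N5-C8 forms and N4-H1 forms. C1-H1 breaks and C7-N5 breaks. C8-N4 drops to a single bond, while C7-C1 rises to a double bond. So the hydrazine nitrogen is handed over from the ethyl group to the ring carbon, the imine nitrogen picks up a hydrogen, and ethene leaves. At the saddle point the reacting atoms form a ring of six atoms.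

How high is the barrier for this exchange, and how does the number depend on the level that is asked? Before any energy we fix our convention: energies are given in electronic energy at B3LYP-D3(BJ)/def2-SVP in the gas phase, unless something else is named, and a barrier is counted from the separated molecules. For the geometry's own level, we write a barrier of 38.5 kcal/mol in electronic energy above the separated molecules at B3LYP-D3(BJ)/def2-SVP in the gas phase on the board, and beside it a reaction energy of -1.6 kcal/mol in electronic energy between the separate, relaxed molecules of the two sides at B3LYP-D3(BJ)/def2-SVP in the gas phase.

What do we get once the dispersion term is left out? The calculation then yields a barrier of 45.6 kcal/mol in electronic energy above the separated molecules at B3LYP/def2-SVP//B3LYP-D3(BJ)/def2-SVP in the gas phase. As for that term itself, at B3LYP-D3(BJ)/def2-SVP, in electronic energy, the D3(BJ) dispersion term lowers the barrier, counted from the separated molecules, by 7.1 kcal/mol. The energy balance here is a reaction energy of -0.8 kcal/mol in electronic energy between the separate, relaxed molecules of the two sides at B3LYP/def2-SVP//B3LYP-D3(BJ)/def2-SVP in the gas phase.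

What do the two levels with the other basis set give? The next entry on the board is a barrier of 42.6 kcal/mol in electronic energy above the separated molecules at M06-2X/def2-TZVP//B3LYP-D3(BJ)/def2-SVP in the gas phase. For the shift, set against B3LYP-D3(BJ)/def2-SVP, M06-2X/def2-TZVP//B3LYP-D3(BJ)/def2-SVP raises the barrier, counted from the separated molecules, by 4.1 kcal/mol, both in electronic energy in the gas phase. Its companion is a reaction energy of -3.3 kcal/mol in electronic energy between the separate, relaxed molecules of the two sides at M06-2X/def2-TZVP//B3LYP-D3(BJ)/def2-SVP in the gas phase.

The remaining level comes with a barrier of 43.1 kcal/mol in electronic energy above the separated molecules at ωB97M-V/def2-TZVP//B3LYP-D3(BJ)/def2-SVP in the gas phase and a reaction energy of -3.2 kcal/mol in electronic energy between the separate, relaxed molecules of the two sides at ωB97M-V/def2-TZVP//B3LYP-D3(BJ)/def2-SVP in the gas phase. For the shift of this entry, set against B3LYP-D3(BJ)/def2-SVP, ωB97M-V/def2-TZVP//B3LYP-D3(BJ)/def2-SVP raises the barrier, counted from the separated molecules, by 4.6 kcal/mol, both in electronic energy in the gas phase.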